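How far along its path does the saddle point of this step lie, `C[C:3](C)=[C:8]=O.CC(C)[CH:1]=[O:6]>>CC(C)[C@@H:1]1[C:3](C)(C)[C:8](=O)[O:6]1`, and does that go with the other steps of its kind?

Let us start with the bonds that have to be made. Two bonds form, and each joins one molecule to the other: C3-C1 forms, and C8-O6 forms. Two bonds already present change as well: C3-C8 drops to a single bond, and C1-O6 drops to a single bond. No bond breaks outright, and every atom of both molecules ends up in the one product.

The step drawn here, read from left to right, is a [2+2] cycloaddition of a ketene with a carbonyl compound to a beta-lactone.

Now look at what each molecule brings. The ketene is `C[C:3](C)=[C:8]=O`. Its C8 carries two double bonds, one to C3 and one to an oxygen that has no label, and C8 has no other neighbour. C3 bears two methyl groups, and those are its only substituents. The aldehyde is `CC(C)[CH:1]=[O:6]`. Its C1 is double-bonded to O6 and bears one hydrogen and an isopropyl group, whose branching carbon stands right next to C1 and holds two methyl groups of its own. O6 has no neighbour besides C1.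

Then trace those atoms into the product, the beta-lactone `CC(C)[C@@H:1]1[C:3](C)(C)[C:8](=O)[O:6]1`. It holds a four-membered ring of three carbon atoms and one oxygen atom. Going round that ring you meet C1, C3, C8 and O6, and O6 is bonded back to C1. C8 keeps its unlabelled oxygen as a carbonyl group outside the ring, which makes the ring a cyclic ester with O6 as its ester oxygen. C3 now has four carbon neighbours: its two methyl groups, C1 and C8. C1 has the hydrogen, the isopropyl group, C3 and O6, and it is the one stereocentre of the product, drawn with a single configuration. So the carbon groups at the reacting atoms sit on two of them: the two methyl groups on C3 and the isopropyl group on C1. C8 bears only its oxygen, and O6 bears nothing further.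

At B3LYP-D3(BJ)/def2-SVP in the gas phase: electronic energies, counted from the complex of the two partners; a bond's progress is the share made of its change in Wiberg bond order between the path's two ends. 26.4 kcal/mol up to the saddle point, -29.8 kcal/mol from end to end of the path. At the saddle point C3-C1 measures 2.37 Å (bond order 0.28) and C8-O6 measures 1.82 Å (bond order 0.42). At the saddle point the two forming bonds have come 34% of their way on the mean; its class, 342 steps computed alike, has a median of 34%, with eight of ten from 29% to 41%: this step lies inside that span. Cut in two at their median reaction energy, -30.7 kcal/mol, these steps part so: the more downhill half has its saddle points at a median of 32%, the other half at 36%: 4 points apart, the more downhill half the less far along, but step by step the tie is weak (a correlation of +0.33 between reaction energy and progress; under +0.50): in this class the two halves do not part clearly; this step is of the less downhill half. Three classes computed alike, in the order of their median reaction energies, each with that median and with the median of how far the bonds have come at its saddle points: a 1,3-dipolar cycloaddition of a nitrile imine to an alkene, 273 steps: -56.0 kcal/mol, 23%; this step's class, 342 steps: -30.7 kcal/mol, 34%; a [2+2] cycloreversion of a cyclobutanone to a ketene and an alkene, 32 steps: +22.7 kcal/mol, 52%. Within 7 points of the median of this step's class: there lie eight of ten or more of its steps, and so much a next step of the class has to allow for.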